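For the step `C[S:1]C1CC1.Fc1cc(F)cc([C:7](=[O:9])[O:2][OH:3])c1>>C[S@@:1](C1CC1)=[O:3].Fc1cc(F)cc([C:7]([OH:9])=[O:2])c1`, how far along its path does the saddle point lie, and where does that stand among steps of the same class?

Two bonds have to be made, S1-O3 and H3-O9, and two have to be broken, O3-H3 and O3-O2. Besides these, O2-C7 rises to a double bond and C7-O9 drops to a single bond. As drawn, from left to right, this step is an oxidation of a sulfide or thiophene at sulfur by a peracid.

The sulfide is the first molecule on the left of the equation. Its S1 is bonded to two carbons, one of a methyl group and one of a cyclopropyl group, a three-membered ring joined to sulfur through a single ring carbon. As drawn, S1 bears no oxygen and no formal charge.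

The peracid holds its reacting atoms in one chain. C7 is a carbonyl carbon, double-bonded to O9 and single-bonded to O2; O2 is joined to O3, and O3 carries H3. C7 also bears a benzene ring. That ring has two fluorine atoms, each meta to the ring carbon bonded to C7 and meta to the other, while both ortho positions and the para position hold hydrogen.

Now the atoms can be followed through the step. O3 leaves O2 and ends on S1, where the new bond is drawn as a double bond. The sulfide thereby becomes a sulfoxide: S1 bears the methyl group, the cyclopropyl group and O3, and the product is drawn with a defined configuration at S1. H3 leaves O3 and ends on O9. Both O2 and O9 stay on C7, so the peracid becomes a carboxylic acid in which the two oxygens have exchanged roles: O2 is now the carbonyl oxygen, and O9 is the hydroxyl oxygen carrying the former H3. O3 stands in three of the four bonds that form or break, and H3 stands in two. The methyl group, the cyclopropyl group, the benzene ring and its fluorine atoms pass through the step as they are, and none of their bonds forms or breaks.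

Energies are electronic, at B3LYP-D3(BJ)/def2-SVP in the gas phase, counted from the complex of the two partners; how far a bond has come means the share made of its change in Wiberg bond order between the path's two ends. 10.0 kcal/mol up to the saddle point, -45.3 kcal/mol from end to end of the path. The saddle point has S1-O3 at 2.25 Å (bond order 0.38), H3-O9 at 1.74 Å (bond order 0.11), O3-H3 at 0.99 Å (bond order 0.75) and O3-O2 at 1.76 Å (bond order 0.57). At the saddle point the four forming and breaking bonds have come 21% of their way on the mean; its class, 74 steps computed alike, has a median of 26%, with eight of ten from 22% to 32%: this step lies at the lower edge of that span, within a point of its end. These steps split at their median reaction energy, -41.7 kcal/mol: the more downhill half has its saddle points at a median of 24%, the other half at 28%: in this class the bonds have come less far at the saddle points of the more downhill steps; this step is of the more downhill half. Three classes, computed alike and ordered by their median reaction energies, each with that median and, behind it, the median of how far the bonds have come at its saddle points: this step's class, 74 steps: -41.7 kcal/mol, 26%; a propargyl Claisen-type [3,3]-sigmatropic rearrangement to an allene, 120 steps: -24.9 kcal/mol, 38%; a loss of dihydrogen from a five-membered ring (a 1,4-elimination across the ring), 159 steps: +9.0 kcal/mol, 47%. Within 6 points of the median of this step's class: there lie eight of ten or more of its steps, and so much a next step of the class has to allow for; less far the more downhill that next step is. Oxidised sulfur needs a larger basis than def2-SVP. With the geometries unchanged, a better level, ωB97M-V/def2-TZVP, gives this step a reaction energy of -55.5 kcal/mol. At ωB97M-V/def2-TZVP the median reaction energy for this step's class would be about -52 kcal/mol in place of -41.7 kcal/mol.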